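`C[c:7]1[n:5][n:6](Cc2ccccc2)[c:8](=O)[o:9]1`

A methyl group sits on C7 and a benzyl group on N6 in the reaction as drawn, `C[c:7]1[n:5][n:6](Cc2ccccc2)[c:8](=O)[o:9]1>>C[C:7]#[N+:5][N-:6]Cc1ccccc1.O=[C:8]=[O:9]`. As drawn, from left to right, this step is a loss of carbon dioxide from a 1,3,4-oxadiazol-2(3H)-one to a nitrile imine. The reactant, `C[c:7]1[n:5][n:6](Cc2ccccc2)[c:8](=O)[o:9]1`, is a five-membered ring running C7, N5, N6, C8, O9 and back to C7. C8 bears an exocyclic oxygen as a carbonyl group, and the benzyl group is attached to N6 through its methylene carbon. The reactant as drawn has no formal charges. Two ring bonds break, C7-O9 and N6-C8, and the ring opens into two separate molecules. No bond forms between atoms that were apart in the reactant. One product, `O=[C:8]=[O:9]`, is carbon dioxide, built of C8, O9 and the carbonyl oxygen. C8-O9 rises to a double bond. The other product, `C[C:7]#[N+:5][N-:6]Cc1ccccc1`, is an open chain in which N5 links C7 to N6. C7-N5 is drawn there as a triple bond. N5 carries a formal positive charge and N6 a formal negative charge. In that chain C7 has the methyl group and N5 as its two neighbours, and N6 has N5 and the methylene carbon as its two. Electronic energies in the gas phase are used throughout; both levels are run on one set of geometries, from B3LYP-D3(BJ)/def2-SVP; a reaction energy is the difference between the separate, relaxed molecules of the two sides. This step's reaction energy reads 51.4 kcal/mol at M06-2X/def2-TZVP and 53.5 kcal/mol at ωB97M-V/def2-TZVP, a shift of +2.1 kcal/mol. Among the 111 steps counted for this class, the median shift is +2.5 kcal/mol, with eight of ten between +1.6 kcal/mol and +3.8 kcal/mol; this step, one of those counted, lies inside that span. As to a further step of the class, its reaction energy at M06-2X/def2-TZVP plus 2.5 kcal/mol stands for the one at ωB97M-V/def2-TZVP, allowing 1.3 kcal/mol, as far as that span reaches from the median; what the margin covers is the shift's spread among the counted steps, not the error of either level. On this step: 51.4 kcal/mol plus 2.5 kcal/mol gives 53.9 kcal/mol; at ωB97M-V/def2-TZVP the calculation gives 53.5 kcal/mol, a gap of 0.4 kcal/mol, inside the margin.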